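`[H]/N=[C:7](\N)[C:3](=O)/[N:5]=[CH:6]/C`

A methyl group and a hydrogen, H6, sit on C6, and an imine nitrogen and an amino group sit on C7, in the step `[H]/N=[C:7](\N)[C:3](=O)/[N:5]=[CH:6]/C>>C[C-:6]=[N+:5]=[C:3]=O.[H]/N=[CH:7]\N`. The steps of its class are taken from two public data sets and computed anew: those in which the same pattern of bonds between the same elements forms, breaks and changes in order. The reactant `[H]/N=[C:7](\N)[C:3](=O)/[N:5]=[CH:6]/C` is an open chain that carries no formal charge. C7 is bonded to the carbonyl carbon C3, C3 is bonded to N5, and N5 is joined to C6 by a double bond. The carbonyl group therefore stands between two different units: on one side the carbon with its two nitrogens, on the other side the imine unit that ends in C6. Of the bonds drawn, one forms and two break. C3-C7 breaks, and this cuts the chain into two molecules. C6-H6 breaks as well and C7-H6 forms, so H6 passes from C6 to C7 and takes the place on C7 that C3 held. C3-N5 rises to a double bond. At the saddle point the reacting atoms H6, C6, N5, C3 and C7 form a ring of five atoms. The carbonyl oxygen, the methyl group and the two nitrogens on C7 stay bonded to the atoms that bear them in the reactant. The smaller fragment `[H]/N=[CH:7]\N` is new in one respect: its carbon C7 now bears the former H6. The other fragment `C[C-:6]=[N+:5]=[C:3]=O` has a new double bond between N5 and C3, which gives an unbroken run of double bonds from C6 through N5 and C3 to the oxygen. C6 now bears a formal negative charge and N5 a formal positive charge. Geometries from B3LYP-D3(BJ)/def2-SVP; on them electronic energies in the gas phase, barriers from the minimum at the reactant end of the path. The barrier of this step: 77.6 kcal/mol at B3LYP/def2-SVP; 77.6 kcal/mol at B3LYP-D3(BJ)/def2-SVP; the move, 0.0 kcal/mol. For that change the class's median is -0.2 kcal/mol over 48 steps computed alike; eight of ten lie between -0.7 kcal/mol and +0.2 kcal/mol; this step lies inside that span. Between B3LYP/def2-SVP and B3LYP-D3(BJ)/def2-SVP the class's median move is small, -0.2 kcal/mol: on a next step of this class computed alike it is the allowance that counts: 0.5 kcal/mol around the barrier at B3LYP/def2-SVP with the median added, as in eight of ten or more of these steps. On this step itself 77.6 kcal/mol with the median added gives 77.4 kcal/mol, 0.2 kcal/mol from the 77.6 kcal/mol at B3LYP-D3(BJ)/def2-SVP: within that allowance; with nothing added the two barriers lie 0.0 kcal/mol apart; this step is itself among the 48 steps counted.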